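Student: Which bonds have to be made and broken in `FC(F)[C@@H:6]([CH:4]=[CH2:1])[O:7][C:9]#[N:5]>>FC(F)/[CH:6]=[CH:4]/[CH2:1][N:5]=[C:9]=[O:7]`?

Tutor: N5-C1 has to form and O7-C6 has to break. The step drawn here, read from left to right, is a [3,3]-sigmatropic rearrangement of an allylic cyanate or thiocyanate to an isocyanate or isothiocyanate. The reactant is a cyanate: O7 links C6 to the cyano carbon C9, whose triple bond runs to N5. C6 is a stereocentre carrying one hydrogen, a difluoromethyl group and the vinyl group made of C4 and C1. The product is an isocyanate, with N5, C9 and O7 joined by two double bonds and N5 standing on the methylene carbon C1. In the carbon chain, C4-C1 drops to a single bond and C6-C4 rises to a double bond, drawn trans. On the other side, C9-O7 rises to a double bond, and the triple bond N5-C9 becomes a double bond. At the saddle point the reacting atoms form a ring of six atoms.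

Barriers are heights above the reactant at its lowest located minimum; the structures are the gas-phase ones throughout, and a solvent model is laid on them in single-point calculations; one level serves throughout, B3LYP-D3(BJ)/def2-SVP, and the energies are electronic. This step's barrier stands at 14.0 kcal/mol in a conductor-like polarizable continuum model of acetonitrile and at 13.2 kcal/mol in the SMD (solvation model based on density) continuum model of acetonitrile, a shift of -0.8 kcal/mol with the change of model. With 384 steps of this class counted, this change of model moves the barrier by -0.7 kcal/mol in the median; -1.3 kcal/mol to -0.3 kcal/mol covers eight of ten steps; this step is one of the counted; it lies within that span. When a further step of the class is taken up, the barrier in the conductor-like model of acetonitrile less 0.7 kcal/mol serves as the estimate of the one in the SMD model of acetonitrile, the margin being 0.6 kcal/mol (so far does the span reach from its median); such a margin leaves each model's own error aside; at 0.6 kcal/mol the margin is over half of the median's 0.7 kcal/mol: the rule says which way the barrier shifts rather than how far. Carried out on this step, the rule gives 14.0 kcal/mol less 0.7 kcal/mol, that is 13.3 kcal/mol; in the SMD model of acetonitrile the calculation finds 13.2 kcal/mol; the gap, 0.1 kcal/mol, lies inside the margin; without the 0.7 kcal/mol of the rule the gap is 0.8 kcal/mol.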